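`CCS[C@H]1C[C@H:6]2[CH:4]=[N:9][C@@H:5]1[N:8]=[N:7]2`

I have two bonds to break, C6-N7 and N8-C5, in `CCS[C@H]1C[C@H:6]2[CH:4]=[N:9][C@@H:5]1[N:8]=[N:7]2>>CCS[C@H]1C[CH:6]=[CH:4][N:9]=[CH:5]1.[N:7]#[N:8]`. No new bond joins atoms that start apart. As drawn, from left to right, this step is a retro-Diels-Alder loss of dinitrogen from the bridged adduct of an azine and an alkene or allene.

I read the reactant atom by atom. C6 and C5 are members of a six-membered ring, with C4 and N9 between them on one side. On the other side stand a methylene group and the carbon that bears the ethylthio group. N7 and N8 span C6 and C5 as a bridge, and a double bond joins them to each other. C4 and N9 also share a double bond.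

Now I count what the two breaks leave behind. N7-N8 rises to a triple bond and leaves as dinitrogen. C6-C4 rises to a double bond. N9-C4 drops to a single bond. C5-N9 rises to a double bond. That gives the six-membered ring of the product, `CCS[C@@H]1C=NC=CC1`, with the ethylthio group still on its carbon.

Three things are open. How high is the saddle point on the way there? How much energy lies between the two sides? And how far do those two numbers differ from one level to another?

I commit to one set of structures. The saddle point and the minima on both sides were optimised at B3LYP-D3(BJ)/def2-SVP, in the gas phase. Every other level here is a single point on those geometries. Unless something else is named, barriers are counted from the reactant at its lowest located minimum and given in electronic energy, in the gas phase, at B3LYP-D3(BJ)/def2-SVP. The reactant faces a 6.7 kcal/mol barrier at B3LYP-D3(BJ)/def2-SVP in the gas phase, in electronic energy, above the reactant at its lowest located minimum. For the whole step I write down a -32.9 kcal/mol reaction energy at B3LYP-D3(BJ)/def2-SVP in the gas phase, in electronic energy, between the separate, relaxed molecules of the two sides.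

Now the other levels, one at a time. I begin with the level that shares the functional of the reference and changes the basis set alone. That single point returns a 5.4 kcal/mol barrier at B3LYP-D3(BJ)/def2-TZVP//B3LYP-D3(BJ)/def2-SVP in the gas phase, in electronic energy, above the reactant at its lowest located minimum. With B3LYP-D3(BJ)/def2-SVP as the reference, B3LYP-D3(BJ)/def2-TZVP//B3LYP-D3(BJ)/def2-SVP gives a barrier, counted from the reactant at its lowest located minimum, that is 1.3 kcal/mol lower, in electronic energy in the gas phase. For the whole step I note a -38.8 kcal/mol reaction energy at B3LYP-D3(BJ)/def2-TZVP//B3LYP-D3(BJ)/def2-SVP in the gas phase, in electronic energy, between the separate, relaxed molecules of the two sides.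

Next I keep that basis set and take another functional. This single point returns a 9.4 kcal/mol barrier at PBE0-D3(BJ)/def2-TZVP//B3LYP-D3(BJ)/def2-SVP in the gas phase, in electronic energy, above the reactant at its lowest located minimum. With B3LYP-D3(BJ)/def2-SVP as the reference, PBE0-D3(BJ)/def2-TZVP//B3LYP-D3(BJ)/def2-SVP gives a barrier, counted from the reactant at its lowest located minimum, that is 2.7 kcal/mol higher, in electronic energy in the gas phase. For the whole step I note a -28.6 kcal/mol reaction energy at PBE0-D3(BJ)/def2-TZVP//B3LYP-D3(BJ)/def2-SVP in the gas phase, in electronic energy, between the separate, relaxed molecules of the two sides.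

One level remains, and it differs from the reference in functional and basis set alike. Here I get a 9.4 kcal/mol barrier at M06-2X/6-31G(d)//B3LYP-D3(BJ)/def2-SVP in the gas phase, in electronic energy, above the reactant at its lowest located minimum. With B3LYP-D3(BJ)/def2-SVP as the reference, M06-2X/6-31G(d)//B3LYP-D3(BJ)/def2-SVP gives a barrier, counted from the reactant at its lowest located minimum, that is 2.7 kcal/mol higher, in electronic energy in the gas phase. For the whole step I note a -31.6 kcal/mol reaction energy at M06-2X/6-31G(d)//B3LYP-D3(BJ)/def2-SVP in the gas phase, in electronic energy, between the separate, relaxed molecules of the two sides.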